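Start with what sits on the reacting atoms in the reaction as drawn: `C[C:9](C)=[C:8]=O.CC(=O)[C:3]#[CH:1]>>CC(=O)[C:3]1=[CH:1][C:9](C)(C)[C:8]1=O`. The step drawn here, read from left to right, is a [2+2] cycloaddition of a ketene with an alkyne to a cyclobutenone.

The ketene is `C[C:9](C)=[C:8]=O`. C9 carries two methyl groups and no hydrogen, and a double bond joins it to C8. C8 carries nothing beyond C9 and its oxygen, and a second double bond joins it to that oxygen, so two double bonds meet at C8.

The alkyne is `CC(=O)[C:3]#[CH:1]`. A triple bond joins C3 and C1. C1 is the terminal carbon and carries one hydrogen. C3 carries an acetyl group, whose carbonyl carbon is bonded directly to C3 and bears a methyl group of its own. The four reacting carbons thus bear different things: two methyl groups on C9, an oxygen on C8, an acetyl group on C3 and a hydrogen on C1.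

The product is the cyclobutenone `CC(=O)[C:3]1=[CH:1][C:9](C)(C)[C:8]1=O`. Two bonds form between the partners. C9-C1 forms between the carbon with the two methyl groups and the carbon with the hydrogen. C8-C3 forms between the carbon with the oxygen and the carbon with the acetyl group. C9-C8 drops to a single bond. C3-C1 goes from a triple bond as drawn to a double bond. Neither of these two is lost, and the carbon-oxygen double bond on C8 and the acetyl group stand unchanged in the drawing.

Going round the product, the atoms run C3, C1, C9, C8 and back to C3, which makes a four-membered ring. C3 and C1 are the two ends of its double bond, and C8 is now a ring ketone carbon. C9 has four carbon neighbours: C1, C8 and its two methyl groups. C3 has three: C1, C8 and the carbonyl carbon of the acetyl group. The acetyl group therefore stands on the ring double bond, and both carbonyl carbons of the product are bonded to C3. C1 bears the one hydrogen on the ring.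

Counted from the complex of the two partners, the energies are electronic, at B3LYP-D3(BJ)/def2-SVP in the gas phase; how far a bond has come is measured by the share made of its change in Wiberg bond order from end to end of the path. The step has a barrier of 26.9 kcal/mol and a reaction energy of -41.9 kcal/mol. At the saddle point C9-C1 measures 2.69 Å (bond order 0.20) and C8-C3 measures 1.75 Å (bond order 0.53). The 39 steps of its class, computed alike, have a median of 42% for how far the two forming bonds have come at the saddle point, and eight of ten lie between 29% and 46%; here it is 36% on the mean: this step lies inside that span. These steps split at their median reaction energy, -40.0 kcal/mol: the more downhill half has its saddle points at a median of 36%, the other half at 45%: in this class the bonds have come less far at the saddle points of the more downhill steps; this step is of the more downhill half. Its class beside two others computed alike, in the order of their median reaction energies; each gives that median and the median of how far the bonds have come at the saddle points: this step's class, 39 steps: -40.0 kcal/mol, 42%; a 1,3-dipolar cycloaddition of a nitrile oxide to an imine, 35 steps: -33.2 kcal/mol, 24%; an uncatalysed transfer of two hydrogens from an alcohol to a carbonyl group, 93 steps: +5.8 kcal/mol, 51%. In 0 of every 100 steps of this step's class the bond that stands in C9-C1's place is further along at the saddle point than the one in C8-C3's, in 97 the other way round; in 3 the two are level or no call can be made; in this step C8-C3 is the further along. Within 13 points of the median of this step's class: there lie eight of ten or more of its steps, and so much a next step of the class has to allow for; less far the more downhill that next step is.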